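`N#Cc1cccc([C@@H:7]([O:2][CH:4]=[CH2:9])[CH:5]=[CH2:1])c1`

The ring where the bonds change has six atoms: C7, O2, C4, C9, C1 and C5, in that order going round, and at the transition state it is a chair. The reactant, `N#Cc1cccc([C@@H:7]([O:2][CH:4]=[CH2:9])[CH:5]=[CH2:1])c1`, is an ether. O2 joins C7 to C4. C4 carries one hydrogen and a double bond to the terminal methylene C9, making that side of the oxygen a bare vinyl group. C7 is a stereocentre with four different partners: O2, a hydrogen, the alkene carbon C5 and an aryl ring. C5 carries one hydrogen and a double bond to the terminal methylene C1. The aryl ring is the one substituent on the six reacting atoms; every other position on them holds hydrogen. It is attached directly at C7 and has a cyano group meta to C7, which places the cyano group outside the reacting ring.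

Now the bond changes, all in the same step. C9-C1 forms and O2-C7 breaks. C4-O2 rises to a double bond and C7-C5 rises to a double bond. C9-C4 drops to a single bond and C5-C1 drops to a single bond.

The product, `N#Cc1cccc(/[CH:7]=[CH:5]/[CH2:1][CH2:9][CH:4]=[O:2])c1`, is an open chain running C4, C9, C1, C5, C7. C4 is now an aldehyde carbon, with O2 as its carbonyl oxygen and one hydrogen. C9 and C1 are two adjacent methylene groups linking the aldehyde to the alkene. C5 and C7 make up that alkene, drawn trans, with one hydrogen on each. The aryl ring stays on C7, now an alkene carbon, so the stereocentre is gone. The cyano group stays meta on the same ring.

A card of this reaction's class is counted over 43 reactions that we have computed ourselves, each with a path that joins its two ends; each is, as drawn, a Claisen-type [3,3]-sigmatropic rearrangement of an allyl vinyl or allyl aryl ether, sulfide or amine; all of them are computed here along the path that passes through a chair-shaped saddle point and forms the new stereogenic double bond in the (E) form, and start from a 4-substituted allyl vinyl ether. The level is ωB97M-V/def2-TZVP//B3LYP-D3(BJ)/def2-SVP in the gas phase, the energies are electronic, and a barrier counts from the minimum at the reactant end of the path. On the card the middle eight tenths of the barriers run from 27.7 kcal/mol to 30.9 kcal/mol, around a median of 29.3 kcal/mol. With each member left out in turn, the median of the others misses its barrier by 1.2 kcal/mol on the mean and comes within two kcal/mol for 86% of them. This reaction's own estimate, made without it, is 29.3 kcal/mol. Its calculated barrier is 28.9 kcal/mol. Among the card's barriers this one lies inside the span that holds eight of ten. At 0.4 kcal/mol too high, the estimate's miss is smaller than the card's mean error of 1.2 kcal/mol. At the saddle point, for C9-C1 the card's middle eight tenths run from 2.38 Å to 2.52 Å, the card's estimate is 2.48 Å, the calculated length 2.49 Å; for O2-C7 the card's middle eight tenths run from 1.92 Å to 1.97 Å, the card's estimate is 1.95 Å, the calculated length 1.94 Å. The saddle point is central, judged by how far the bond changes have come.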